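`C=C/[CH:9]=[CH:3]\[CH:1]=[CH:8]/[CH2:7]c1ccccn1`

Notes to self on a pair that differs in one group. Read the drawings first: C7 carries H7 and one other group, a 2-pyridyl ring in `C=C/[CH:9]=[CH:3]\[CH:1]=[CH:8]/[CH2:7]c1ccccn1>>C=C[CH2:9]/[CH:3]=[CH:1]\[CH:8]=[CH:7]\c1ccccn1` and a cyclobutyl ring in `C=C/[CH:9]=[CH:3]\[CH:1]=[CH:8]/[CH2:7]C1CCC1>>C=C[CH2:9]/[CH:3]=[CH:1]\[CH:8]=[CH:7]\C1CCC1`. The rest of the chain is the same in both, and C9 carries the vinyl end in each. So the varied group stands directly on an atom that loses a bond. H7 leaves C7 and ends up on C9: H7-C7 breaks and H7-C9 forms in the same step. The double bonds shift along the chain as drawn. C3-C9 drops to a single bond and C8-C1 drops to a single bond, while C1-C3 rises to a double bond and C7-C8 rises to a double bond. C7 is saturated in the reactant and doubly bonded to C8 in the product.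

The forecaster reasoned that C7 would be on its way to trigonal at the transition state. A 2-pyridyl ring on that carbon should conjugate with the developing p orbital, and it should stabilise the transition state noticeably against a reactant with a plain saturated C7. The forecaster expected the cyclobutyl ring to give only weak help there. It expected the lower barrier for the 2-pyridyl member. The forecaster guessed a size for the gap too, from what aryl conjugation at such a carbon should be worth.

Unless something else is named, an energy here is an electronic energy at ωB97M-V/def2-TZVP on geometries from B3LYP-D3(BJ)/def2-SVP in the gas phase and a barrier is counted from the reactant at its lowest located minimum. On the order of the two members, the blind forecast that the 2-pyridyl member would have the lower barrier holds: the barrier in electronic energy above the reactant at its lowest located minimum at ωB97M-V/def2-TZVP//B3LYP-D3(BJ)/def2-SVP in the gas phase for the cyclobutyl member, 41.9 kcal/mol, is higher than that for the 2-pyridyl member, 39.2 kcal/mol. The blind forecast of 3.0 kcal/mol for the gap by which the 2-pyridyl member would lie below the other, both barriers taken in electronic energy above the reactant at its lowest located minimum at ωB97M-V/def2-TZVP//B3LYP-D3(BJ)/def2-SVP in the gas phase, came out 0.3 kcal/mol too large, which counts as a hit. In the calculation, the barrier in electronic energy above the reactant at its lowest located minimum at ωB97M-V/def2-TZVP//B3LYP-D3(BJ)/def2-SVP in the gas phase of the 2-pyridyl member lies 2.7 kcal/mol below that of the cyclobutyl member.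

Now each member's transition state. By bond order is meant the Wiberg bond order in the IAO basis, by charge the IAO charge, at B3LYP-D3(BJ)/def2-SVP. How far have H7-C7 and H7-C9 come at the saddle point, and what charge sits on H7, C7 and C9? The two members are about the same in the mean share of their change in bond order that the two forming and breaking bonds have made, the charge on H7, the charge on C7, the charge on C9 and the synchronicity, all at the transition state. For its place along the path, the transition state is central in both members.

Where the step ends, the reaction energy in electronic energy between the reactant and the product, each at its lowest located minimum at ωB97M-V/def2-TZVP//B3LYP-D3(BJ)/def2-SVP in the gas phase for the 2-pyridyl member, -0.6 kcal/mol, is lower than that for the cyclobutyl member, 2.6 kcal/mol. One more look at the two barriers, on the geometries' own terms: the barrier in electronic energy above the reactant at its lowest located minimum at B3LYP-D3(BJ)/def2-SVP in the gas phase for the cyclobutyl member, 39.7 kcal/mol, is higher than that for the 2-pyridyl member, 36.6 kcal/mol.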